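What does the step `C[C:7](=O)[O:4]/[CH:3]=[CH:5]\[CH:1]=[N:6]\CC#N>>C[C:7](=O)[N:6](CC#N)/[CH:1]=[CH:5]\[CH:3]=[O:4]` do to its bonds, and what margin belongs on a further step of its class?

N6-C7 has to form and O4-C7 has to break. As drawn, from left to right, this step is a 1,5-shift of an acyl group from oxygen to nitrogen.

The reactant is an enol ester. C7 is the carbonyl carbon of an acetyl group, with a methyl group and a carbonyl oxygen on it, and its single bond runs to O4. O4 sits on C3, which carries one hydrogen and a double bond to C5. C5 is joined by a single bond to C1, and C1 carries one hydrogen and a double bond to N6, an imine nitrogen that also bears the cyanomethyl group. The product is an amide and an aldehyde in one molecule. N6 carries three substituents: the acetyl group through C7, the cyanomethyl group and C1. The chain ends at C3 as an aldehyde carbon, with O4 as its carbonyl oxygen. Along the chain, C3-O4 rises to a double bond and C1-C5 rises to a double bond, while C5-C3 drops to a single bond and N6-C1 drops to a single bond.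

A reaction energy is the difference between the reactant and the product, each at its lowest located minimum; the energies are electronic, in the gas phase; the geometries come from B3LYP-D3(BJ)/def2-SVP and stay the same at both levels. From B3LYP-D3(BJ)/def2-SVP to ωB97M-V/def2-TZVP this step's reaction energy goes from -5.3 kcal/mol to -1.9 kcal/mol, a shift of +3.4 kcal/mol. Within the class, over 156 counted steps, the shift has its median at +2.6 kcal/mol; +0.7 kcal/mol to +3.4 kcal/mol holds eight of ten; among those counted, this step lies at the upper end of that span. On a further step of the class, the estimate of the reaction energy at ωB97M-V/def2-TZVP is the value at B3LYP-D3(BJ)/def2-SVP plus 2.6 kcal/mol, with a margin of 1.9 kcal/mol, as far as that span reaches from the median; the margin is on the shift between the two levels alone, not on how accurate either level is. This step by the rule: -5.3 kcal/mol plus 2.6 kcal/mol comes to -2.7 kcal/mol; the value computed at ωB97M-V/def2-TZVP is -1.9 kcal/mol, a gap of 0.8 kcal/mol, inside the margin.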